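We put the step on the board with its labels and read off what has to change: `Fc1c([c:9]c(c(c1)C(=O)c1cncnc1)OC[CH:8]=[CH2:1])Cl>>c1(cc(C(=O)c2cncnc2)c2OC[C@@H:8]([CH2:1])[c:9]2c1Cl)F`. C8-C9 is the one bond that forms, and nothing breaks as drawn. C1-C8 drops to a single bond.

Now let us look at what surrounds these atoms. C9 is the ring carbon that bears the unpaired electron in the reactant, and its neighbours in the ring are the carbon bearing chlorine and the carbon bearing the ether oxygen. That oxygen reaches C8 through a methylene group, and C1 is the terminal methylene of the alkene. In the product the unpaired electron sits on C1. Further round the ring we see fluorine and a carbonyl group that carries a pyrimidine ring. The step is a closure of a five-membered ring by an aryl radical at an allyl group.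

Three questions go up now. How close are C8 and C9 in the transition structure? What does C1-C8 look like there? How much energy does the closure need, and where does it come out?

We take the geometry first. The transition state has C8-C9 of length 2.38 Å in the transition structure and a C1-C8 distance of 1.34 Å in the transition structure. For comparison we write down a C1-C8 distance of 1.32 Å at the reactant end. On the other side of the board go a C1-C8 distance of 1.48 Å in the path's last minimum and a C8-C9 distance of 1.52 Å in the path's last minimum.

Now we turn to energies, and one convention applies to them: the measure is gas-phase electronic energy, from the reactant-side minimum. The neural network potential OrbMol v2 yielded both geometries and energies. For this closure the computation finds a 1.6 kcal/mol barrier. The last entry on the board is a reaction energy of -35.8 kcal/mol, from the first minimum to the last. The path began from a single initial conformer. The potential was built to copy ωB97M-V in def2-TZVPD.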